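What has to be on the table before any number may be trusted? Start with the drawing: `c1ccc([N+:5](=[CH2:3])[O-:1])cc1.COC(=O)O[CH:2]=[CH2:7]>>COC(=O)O[C@@H:2]1[CH2:3][N:5](c2ccccc2)[O:1][CH2:7]1`. In the left molecule, N5 carries a phenyl ring, O1 and the methylene carbon C3, with a formal positive charge on N5 and a formal negative charge on O1. In its partner, C2 carries the oxygen of the methoxycarbonyloxy group, and C7 is a methylene end. The step drawn here, read from left to right, is a 1,3-dipolar cycloaddition of a nitrone to an alkene.

Which bonds have to change? Two bonds form, C3-C2 and O1-C7. C3-N5 drops to a single bond, and so does C2-C7. The product holds a five-membered ring of C2, C3, N5, O1 and C7, with the phenyl ring on N5 and the methoxycarbonyloxy group on C2.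

What structure stands between the two sides? At the saddle point the reacting atoms form a ring of five atoms, and the shape is endo, with the methoxycarbonyloxy group as the reference group. Where do the geometries come from? The saddle point and the minima on both sides were optimised at B3LYP-D3(BJ)/def2-SVP, and every other level here is a single point on those geometries.

Three questions stay open. How high is the barrier? Does the answer depend on the level that is asked? How far apart in energy do the two sides of the step lie?

To fix the terms, here the level is B3LYP-D3(BJ)/def2-SVP in the gas phase, energies are told in electronic energy and a barrier is measured from the separated molecules, save where something else is named. The geometry's own level yields a barrier that comes to 2.8 kcal/mol above the separated molecules, in electronic energy at B3LYP-D3(BJ)/def2-SVP in the gas phase. Is one barrier enough? The first single point gives a barrier that comes to 6.8 kcal/mol above the separated molecules, in electronic energy at PBE0-D3(BJ)/def2-TZVP//B3LYP-D3(BJ)/def2-SVP in the gas phase. The second single point returns a barrier that comes to 9.0 kcal/mol above the separated molecules, in electronic energy at ωB97X-D/6-311+G(d,p)//B3LYP-D3(BJ)/def2-SVP in the gas phase.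

Now the two sides of the step. The geometry's own level yields a reaction energy of -36.4 kcal/mol between the separate, relaxed molecules of the two sides, in electronic energy at B3LYP-D3(BJ)/def2-SVP in the gas phase. The first single point gives a reaction energy of -38.0 kcal/mol between the separate, relaxed molecules of the two sides, in electronic energy at PBE0-D3(BJ)/def2-TZVP//B3LYP-D3(BJ)/def2-SVP in the gas phase. The second single point returns a reaction energy of -37.5 kcal/mol between the separate, relaxed molecules of the two sides, in electronic energy at ωB97X-D/6-311+G(d,p)//B3LYP-D3(BJ)/def2-SVP in the gas phase.

What remains to be asked is the size of each difference in the barrier, level by level. Set against B3LYP-D3(BJ)/def2-SVP, PBE0-D3(BJ)/def2-TZVP//B3LYP-D3(BJ)/def2-SVP raises the barrier, counted from the separated molecules, by 4.0 kcal/mol; both barriers are in electronic energy in the gas phase. For the second single point, set against B3LYP-D3(BJ)/def2-SVP, ωB97X-D/6-311+G(d,p)//B3LYP-D3(BJ)/def2-SVP raises the barrier, counted from the separated molecules, by 6.2 kcal/mol; both barriers are in electronic energy in the gas phase.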